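`[RhH2+:7]<-1<-2(<-[P:5](C)(C)c3c([P:1]2(C)C)cccc3)(<-[CH2:4]=[CH:8]1c1c(ccn(Cc2ccccc2)c1=[O:6])OCc1ccccc1)<-[OH:3]C`

Next to Rh7 sit H7 with a further hydrogen, P1 and P5, an oxygen, and the side-on pair C4 and C8, as we put it on the board: `[RhH2+:7]<-1<-2(<-[P:5](C)(C)c3c([P:1]2(C)C)cccc3)(<-[CH2:4]=[CH:8]1c1c(ccn(Cc2ccccc2)c1=[O:6])OCc1ccccc1)<-[OH:3]C>>[RhH+:7]<-1([C@H:8]([CH3:4])c2c(ccn(c2=[O:6])Cc2ccccc2)OCc2ccccc2)(<-[P:5](C)(c2c([P:1]1(C)C)cccc2)C)<-[OH:3]C`. Arrows mark atoms through which ligands lend electrons to the metal, and arrows from neighbouring carbons stand for one side-on hold. Geometries and energies were computed with OrbMol v2, a neural network potential. At the start Rh7 bears bis(dimethylphosphino)benzene and methanol. The whole is a singly charged cation, treated without a counterion. In kind, the step is an insertion of an alkene into one rhodium-hydrogen bond of a cationic dihydride. We read C8 as the carbon carrying the pyridone ring, and on that ring the link to C8 is flanked by the carbonyl with O6 and by a benzyloxy group. At the start the alkene is already lined up with the bond from Rh7 to H7. C4-H7 forms, and Rh7-H7 and Rh7-C4 pass into an agostic contact.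

The forecaster saw the drawing, the kind of step and a note on the starting form, and no number. It judged that the crowded cation needed little reorganisation, with H7 only having to slide from Rh7 onto C4, and it took the non-directional bonding orbital of hydrogen as the sign of a low barrier. It placed the metal on C8 and made C4 a methyl group, reasoning that the ring stabilised the new metal-carbon bond while the benzyloxy group and the ring carbonyl cost some strain. It thought the positive charge made the alkene electrophilic and helped the transfer, while the electron-rich phosphines supported the metal through the change. It saw a product short of one ligand, but with O6 well placed to fold onto the vacant site and methanol able to tighten its hold, and it weighed the strong new carbon-hydrogen bond against the lost metal-hydride bond and alkene hold to arrive at a clearly exothermic step. It called the saddle early to middling, with the metal-hydrogen bond stretched only a little.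

Now we walk the calculated path bond by bond. Rh7-H7 is 1.58 Å at the outset, 1.63 Å at the top and 1.86 Å at the finish. On Rh7-H7 at the saddle point the forecaster said 1.68 Å, which is 0.05 Å too long. At the top Rh7-C4 stands at 2.25 Å; it is 2.26 Å at the outset and 2.33 Å at the finish. Rh7-C8 is 2.16 Å at the top and 2.07 Å at the finish. C8-C4 stands at 1.43 Å at the top, against 1.38 Å at the outset and 1.50 Å at the finish. We tick off the chelate next. Rh7-P5 is 2.36 Å at the outset, 2.31 Å at the top and 2.22 Å at the finish, while Rh7-P1 passes from 2.24 Å through 2.29 Å at the top to 2.33 Å. H3···O6 is 1.7 Å at the outset, 1.6 Å at the top and 1.6 Å at the finish. The saddle-point length of C4-H7 is left out, as the method fixes it less well. At the finish C4-H7 measures 1.18 Å. The drawing omits it, but at the end H7 and C4 are still held by Rh7, an agostic contact.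

We turn to the energies. OrbMol v2 approximates ωB97M-V/def2-TZVPD, and a small network trained at that level on similar steps corrected the electronic energies. Zero-point energy is left out of the electronic energies, while a hydrogen moves in this step. Energies are gas-phase electronic energy, counted from the starting minimum. We read off an activation barrier of 4.4 kcal/mol. A single initial conformer lies behind the barrier. The guess for the barrier, 6.0 kcal/mol, was 1.6 kcal/mol too high. We count 5.7 kcal/mol for the reverse step, and the end lies 1.3 kcal/mol below the start. For the end minus the start the forecast came to -12.0 kcal/mol, 10.7 kcal/mol too low. Forms with the ligands rearranged were not computed. The remaining steps of the cycle were not computed.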